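Which groups sit on the reacting atoms of this step, `Fc1cccc([C:7]#[N+:9][O-:2])c1.COC(=O)[C:3]#[C:8]C(F)(F)F>>COC(=O)[c:3]1[c:7](-c2cccc(F)c2)[n:9][o:2][c:8]1C(F)(F)F`?

As drawn, from left to right, this step is a 1,3-dipolar cycloaddition of a nitrile oxide to an alkyne.

The nitrile oxide `[O-:2][N+:9]#[C:7]c1cccc(F)c1` has one substituent. A phenyl ring is bonded to C7 and has a fluorine meta to that bond. Next along the chain comes N9, with a formal positive charge, and then O2, with a formal negative charge. Neither N9 nor O2 bears any further group.

The alkyne `COC(=O)[C:3]#[C:8]C(F)(F)F` has a different group at each end. C3 bears the methyl ester group, bonded through its carbonyl carbon. C8 bears the trifluoromethyl group. None of the reacting atoms in either molecule bears a hydrogen.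

Which new bonds are needed? Two bonds form. C7-C3 forms between the carbon of the nitrile oxide and the alkyne carbon with the ester group. O2-C8 forms between the oxygen of the nitrile oxide and the alkyne carbon with the trifluoromethyl group.

What becomes of the bonds already present? As drawn, none breaks: atoms bonded on the left are still bonded on the right. C7-N9 and C3-C8 are each drawn triple on the left and stand as ring bonds on the right. N9-O2 links the same two atoms on both sides.

What is new in the product `COC(=O)[c:3]1[c:7](-c2cccc(F)c2)[n:9][o:2][c:8]1C(F)(F)F`? It has a five-membered ring of C3, C7, N9, O2 and C8, and the formal charges of the nitrile oxide are gone. C7 now bears the fluorophenyl ring, C3 the ester group and C8 the trifluoromethyl group.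

Geometries from B3LYP-D3(BJ)/def2-SVP; on them electronic energies in the gas phase, barriers from the separated molecules. This step's barrier is 4.2 kcal/mol at B3LYP-D3(BJ)/def2-SVP and 7.3 kcal/mol at ωB97M-V/def2-TZVP: it moves by +3.1 kcal/mol. Of its class 111 steps are computed alike: for them that move has a median of +4.4 kcal/mol, and eight of ten lie between +3.4 kcal/mol and +6.1 kcal/mol: this step lies under the lower end of that span. Add the class's median to a barrier at B3LYP-D3(BJ)/def2-SVP: in eight of ten or more of these steps the sum lay within 1.7 kcal/mol of the barrier at ωB97M-V/def2-TZVP; on a next step of the class allow for as much. On this step itself 4.2 kcal/mol with the median added gives 8.6 kcal/mol, 1.3 kcal/mol from the 7.3 kcal/mol at ωB97M-V/def2-TZVP: within that allowance; that allowance is the span's longer side: a step can lie beyond the nearer end of the span and within the allowance; with nothing added the two barriers lie 3.1 kcal/mol apart; this step is one of the 111 steps counted.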